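The forecaster saw only the structures of the two reacting molecules, the bonds that change, the level of theory, the medium and what was asked. It saw no number of the calculation: no energy, no length, no bond order. The reaction as drawn is `C[N-:1][N+:5]#[C:4]C(F)(F)F.Fc1cccc(C[C:7]#[CH:9])c1>>C[n:1]1[n:5][c:4](C(F)(F)F)[c:7](Cc2cccc(F)c2)[cH:9]1`. The step drawn here, read from left to right, is a 1,3-dipolar cycloaddition of a nitrile imine to an alkyne. Partner A is `C[N-:1][N+:5]#[C:4]C(F)(F)F`, which bears N1, C4 and N5, and partner B is `[CH:9]#[C:7]Cc1cccc(F)c1`, which bears C7 and C9.

In partner A, N1 carries the methyl group and a formal negative charge. N5 stands between N1 and C4 with a formal positive charge, and C4-N5 is drawn as a triple bond. C4 carries the trifluoromethyl group. In partner B, C7-C9 is drawn as a triple bond, C7 carries a methylene link to a fluorinated benzene ring, and C9 carries a hydrogen atom. Two bonds must form, C4-C7 and N1-C9, and these close a ring of five atoms: N1, N5, C4, C7 and C9. In the drawn product this ring has the methyl group on N1, the trifluoromethyl group on C4, the fluorobenzyl group on C7 and hydrogen on C9.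

From these structures the forecaster reasoned that the trifluoromethyl group would pull electron density out of the dipole and lower its frontier orbitals. It reasoned that the alkyne would then act as the donor toward the dipole. The forecaster judged that the carbon terminus C4 would be the inherently more reactive end of the dipole. It expected the bond at C4 to be the more developed of the two at the transition state, and it expected the nitrogen terminus to trail. The forecaster concluded that C4-C7 should be the shorter contact and that N1-C9 should be stretched further. It reasoned that the ring closure would be very strongly downhill. The forecaster inferred a barrier above the prereactive complex from that closure and from the pairing of an electron-poor dipole with a modestly electron-rich alkyne. From the same two points it expected the transition state to lie early along the path.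

The calculation locates a saddle point with a single imaginary frequency of 352i cm-1, and along the path the bonds change in one stage. Of the stretching of the two forming bonds in the imaginary mode, C4-C7 makes up 53%, and of the stretching of the two forming bonds in the imaginary mode, N1-C9 makes up 47%. Between the two carbon termini the optimised structure has C4-C7 at 2.36 Å at the transition state. The forecast of 2.25 Å for C4-C7 came out 0.11 Å too short, which counts as a hit. At the nitrogen terminus the contact is N1-C9 at 2.39 Å. The forecast of 2.45 Å for N1-C9 came out 0.06 Å too long, which counts as a hit. At the other end of the path stand C4-C7 at 1.42 Å at the product end of the path and N1-C9 at 1.36 Å.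

How far have the bonds come at the saddle point? The charges are IAO charges and the bond orders are of Wiberg's kind, in the IAO basis, at B3LYP-D3(BJ)/def2-SVP. The two new contacts carry a bond order of 0.22 for C4-C7 at the transition state and a bond order of 0.20 for N1-C9. The remaining bonds among the reacting atoms have a bond order of 1.52 for N5-N1, a bond order of 2.03 for C4-N5 and a bond order of 2.63 for C7-C9. C4-C7 and N1-C9 are about equally far along at the transition state, with a synchronicity of 0.98 at the transition state. C4-C7 has covered 17% of the way to its product bond order at the transition state, and N1-C9 has covered 16% of the way to its product bond order. The two forming bonds have made 16% of their change in bond order on average. The blind forecast that the transition state would be early holds: the transition state is early.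

The energies remain. Unless the sentence names something else, read every energy as free energy (harmonic, 1 M) at ωB97M-V/def2-TZVP on geometries from B3LYP-D3(BJ)/def2-SVP in the gas phase and every barrier as measured from the complex of the two partners. For the step as a whole the calculation gives a -103.0 kcal/mol reaction energy in free energy (harmonic, 1 M) between the minima at the two ends of the path at ωB97M-V/def2-TZVP//B3LYP-D3(BJ)/def2-SVP in the gas phase. Reaching the saddle point costs a 17.0 kcal/mol barrier in free energy (harmonic, 1 M) above the complex of the two partners at ωB97M-V/def2-TZVP//B3LYP-D3(BJ)/def2-SVP in the gas phase. The blind forecast of 17.0 kcal/mol for the barrier in free energy (harmonic, 1 M) above the complex of the two partners at ωB97M-V/def2-TZVP//B3LYP-D3(BJ)/def2-SVP in the gas phase came out exactly right, which counts as a hit.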